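At the reactant end of the path stand a diazo compound and an alkyne, and the step is drawn as `C[CH:3]=[N+:7]=[N-:6].c1coc([C:4]#[CH:9])n1>>C[C@H:3]1[N:7]=[N:6][C:4](c2ncco2)=[CH:9]1`. On the left, C3 carries a methyl group and one hydrogen and is doubly bonded to N7, which is doubly bonded to the terminal N6. N7 bears the positive formal charge and N6 the negative one. In the alkyne, C4 and C9 share a triple bond. C9 carries a hydrogen, and C4 carries a five-membered ring that contains one oxygen and one nitrogen.

The step drawn here, read from left to right, is a 1,3-dipolar cycloaddition of a diazo compound to an alkyne.

The drawing on the right fixes which atoms meet. Two new bonds form: C3-C9 joins the carbon of the diazo unit to the hydrogen-bearing end of the alkyne, and N6-C4 joins the terminal nitrogen to the end that bears the ring. The product holds a new ring of five atoms, and its formal charges are gone. C3-N7 drops to a single bond, and C9-C4 is drawn as a double bond on the right. C3 keeps its methyl group and its hydrogen, and C4 keeps its ring.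

From here on, energies are given in electronic energy at B3LYP-D3(BJ)/def2-SVP in the gas phase, unless something else is named, and a barrier is counted from the complex of the two partners. Also, the bond orders are of Wiberg's kind, in the IAO basis. The atoms to look at are C3 and C9, then N6 and C4. 1% into the stretch of the path in which the bonds change, the electronic energy at B3LYP-D3(BJ)/def2-SVP in the gas phase stands at 8.2 kcal/mol above the complex of the two partners; C3-C9 is 2.58 Å long (bond order 0.07), N6-C4 is 2.77 Å long (0.04).

Where does the transition state lie? The transition state is reached at 27% of the stretch of the path in which the bonds change.

How high does it stand? The calculation finds a 14.4 kcal/mol barrier above the complex of the two partners, in electronic energy at B3LYP-D3(BJ)/def2-SVP in the gas phase. The second method gives a 15.9 kcal/mol barrier above the complex of the two partners, in electronic energy at ωB97M-V/def2-TZVP//B3LYP-D3(BJ)/def2-SVP in the gas phase.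

Which of the two new bonds has come further at that saddle point? C3-C9 is further along than N6-C4 at the transition state.

Do C3-C9 and N6-C4 change together or one after the other? Along the path C3-C9 changes before N6-C4. In figures, C3-C9 reaches half of its change at 37% of the stretch of the path in which the bonds change, and N6-C4 reaches half of its change at 63% of that stretch. Along the path the bonds change in one stage.

Now C3-C9 and N6-C4 once again, at the close of the stretch. 99% into the stretch of the path in which the bonds change, the electronic energy at B3LYP-D3(BJ)/def2-SVP in the gas phase stands at 40.7 kcal/mol below the complex of the two partners; C3-C9 is 1.51 Å long (bond order 1.01), N6-C4 is 1.55 Å long (0.98).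

From the point at 99% of that stretch the energy has 11.6 kcal/mol yet to fall to the minimum at the product end of the path. For the step as drawn, the calculation gives a reaction energy of -52.3 kcal/mol between the minima at the two ends of the path, in electronic energy at B3LYP-D3(BJ)/def2-SVP in the gas phase.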